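The diene `CS(=O)(=O)[C:4]([CH:8]=[CH2:7])=[CH2:6]` carries a methylsulfonyl group on C4, the internal carbon joined to the methylene end C6 and to C8, and C8 is doubly bonded to C7. The aldehyde `COCC[CH:9]=[O:1]` offers its carbonyl carbon C9 and oxygen O1, with a methoxyethyl chain on C9. The diene termini C6 and C7 can take these two aldehyde atoms in two ways, and either way a six-membered ring closes. In the meta arrangement, `CS(=O)(=O)[C:4]([CH:8]=[CH2:7])=[CH2:6].COCC[CH:9]=[O:1]>>COCC[C@H:9]1[CH2:6][C:4](S(C)(=O)=O)=[CH:8][CH2:7][O:1]1`, C6-C9 forms and C7-O1 forms, giving `COCC[C@H]1CC(S(C)(=O)=O)=CCO1`. In the para arrangement, `CS(=O)(=O)[C:4]([CH:8]=[CH2:7])=[CH2:6].COCC[CH:9]=[O:1]>>COCC[C@@H:9]1[CH2:7][CH:8]=[C:4](S(C)(=O)=O)[CH2:6][O:1]1`, C7-C9 forms and C6-O1 forms, giving `COCC[C@@H:9]1[CH2:7][CH:8]=[C:4](S(C)(=O)=O)[CH2:6][O:1]1`. In both products C4-C8 rises to a double bond, while C6-C4, C8-C7 and C9-O1 each drop to a single bond. Each arrangement comes in an exo and an endo form, and the two forms of one arrangement end at the same drawn product. That makes four paths from the same two molecules.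

The forecaster reasoned that the sulfonyl group on C4 would pull electron density out of the diene and make its termini electrophilic. It reasoned that O1 would be the nucleophilic end of the aldehyde and C9 the electrophilic one. The forecaster expected that the para pairing of O1 with C6 would keep the polar ends matched. It argued that the meta pairing would force electrophilic C9 onto electrophilic C6 and would put the chain beside the sulfonyl group. The forecaster expected that both para paths would lie below both meta paths. It thought that the endo orientation should help slightly in the para case through attractive contacts of the chain. It expected that the endo meta orientation would jam the chain next to the sulfonyl group, and that exo should be preferred there.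

Here the level is ωB97M-V/def2-TZVP//B3LYP-D3(BJ)/def2-SVP in the gas phase, energies are told in electronic energy and a barrier is measured from the separated molecules, save where something else is named. The blind forecast that the barriers would rise in the order the endo para path, the exo para path, the exo meta path and the endo meta path does not hold: in rising order of the barrier in electronic energy above the separated molecules at ωB97M-V/def2-TZVP//B3LYP-D3(BJ)/def2-SVP in the gas phase: the exo para path, 20.3 kcal/mol; the endo para path, 22.6 kcal/mol; the endo meta path, 25.2 kcal/mol; the exo meta path, 26.6 kcal/mol.

The exo para path is favoured over the endo para path, of the paths computed: the barrier in electronic energy above the separated molecules at ωB97M-V/def2-TZVP//B3LYP-D3(BJ)/def2-SVP in the gas phase of the endo para path lies 2.3 kcal/mol above that of the exo para path. For the two meta paths, the barrier in electronic energy above the separated molecules at ωB97M-V/def2-TZVP//B3LYP-D3(BJ)/def2-SVP in the gas phase of the endo meta path lies 4.9 kcal/mol above that of the exo para path; in the exo meta case, the barrier in electronic energy above the separated molecules at ωB97M-V/def2-TZVP//B3LYP-D3(BJ)/def2-SVP in the gas phase of the exo meta path lies 6.3 kcal/mol above that of the exo para path.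

What do the four saddle points look like? Two distances describe each of them, and the forming bonds can also be followed by their order. By bond order is meant the Wiberg bond order in the IAO basis, at B3LYP-D3(BJ)/def2-SVP. The exo para saddle point has C7-C9 at 2.10 Å and C6-O1 at 1.96 Å at the transition state of the exo para path, with a synchronicity of 0.95 at the transition state of the exo para path. On average the two forming bonds stand at 43% of their change in bond order at the transition state of the exo para path. The endo para saddle point has C7-C9 at 2.17 Å and C6-O1 at 1.87 Å at the transition state of the endo para path, with a synchronicity of 0.91 at the transition state of the endo para path. On average the two forming bonds stand at 43% of their change in bond order at the transition state of the endo para path. The endo meta saddle point has C6-C9 at 2.07 Å and C7-O1 at 1.97 Å at the transition state of the endo meta path, with a synchronicity of 0.94 at the transition state of the endo meta path. On average the two forming bonds stand at 44% of their change in bond order at the transition state of the endo meta path. The exo meta saddle point has C6-C9 at 2.12 Å and C7-O1 at 1.98 Å at the transition state of the exo meta path, with a synchronicity of 0.96 at the transition state of the exo meta path. On average the two forming bonds stand at 42% of their change in bond order at the transition state of the exo meta path. As for the position along the path, the transition state is central in all four paths.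

Now the product side of the two arrangements: in rising order of the reaction energy in electronic energy between the separate, relaxed molecules of the two sides at ωB97M-V/def2-TZVP//B3LYP-D3(BJ)/def2-SVP in the gas phase: the endo meta path, -31.5 kcal/mol, and the endo para path, -31.5 kcal/mol, and the exo meta path, -31.5 kcal/mol, and the exo para path, -31.5 kcal/mol, about the same.

The level of the geometries gives its own set of barriers. The exo para path has a 13.5 kcal/mol barrier in electronic energy above the separated molecules at B3LYP-D3(BJ)/def2-SVP in the gas phase on the exo para path, and the endo para path has a 15.2 kcal/mol barrier in electronic energy above the separated molecules at B3LYP-D3(BJ)/def2-SVP in the gas phase on the endo para path. The endo meta path has a 16.7 kcal/mol barrier in electronic energy above the separated molecules at B3LYP-D3(BJ)/def2-SVP in the gas phase on the endo meta path, and the exo meta path has a 20.4 kcal/mol barrier in electronic energy above the separated molecules at B3LYP-D3(BJ)/def2-SVP in the gas phase on the exo meta path.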